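Look first at the groups around the reacting atoms in `C[C:1]#[N+:2][CH2-:4].CO[C:8]#[C:5]C>>CO[C:8]1=[C:5](C)[C:1](C)=[N:2][CH2:4]1`. Partner A is `[CH2-:4][N+:2]#[C:1]C`, which bears C1, N2 and C4, and partner B is `C[C:5]#[C:8]OC`, which bears C5 and C8. A methyl group sits on C1, N2 bears the formal positive charge, and C4 is a methylene end with the formal negative charge. In partner B a methoxy group sits on C8 and a methyl group sits on C5.

Which bonds have to change? C1-C5 forms and C4-C8 forms, while C5-C8 drops to a double bond. The drawn product holds a five-membered ring. The step drawn here, read from left to right, is a 1,3-dipolar cycloaddition of a nitrile ylide to an alkyne.

Which of the two new bonds should develop more readily? The forecaster pictured C1 as the electrophilic, carbene-like end of partner A. It expected the methoxy group to push electron density onto C5. The forecaster concluded that C5 and C1 would share the strongest orbital interaction. C4 would have to reach C8, a carbon that the forecaster judged to be shielded by its oxygen. The forecaster expected C1-C5 to be further along than C4-C8 at the transition state. It expected C1-C5 to be the shorter of the two there and C4-C8 the longer.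

How high should the climb be? The forecaster judged both partners to be electron-rich and this orientation to be mismatched. It expected that mismatch to cost electronic energy, and an entropy penalty for joining two molecules should add to the free energy.

What does the saddle point look like? The optimised structure has C1-C5 at 2.60 Å and C4-C8 at 2.39 Å at the transition state. The forecast of 2.25 Å for C1-C5 turned out 0.35 Å too short. The forecast of 2.70 Å for C4-C8 turned out 0.31 Å too long.

How far have the bonds come at this point? By bond order is meant the Wiberg bond order in the IAO basis, by charge the IAO charge, at B3LYP-D3(BJ)/def2-SVP. The bond order of C1-C5 at the transition state, 0.16, and that of C4-C8, 0.20, are about the same. In the same structure the calculation finds a bond order of 2.51 for C5-C8 at the transition state and a bond order of 1.46 for C4-N2. The two forming bonds have made 17% of their change in bond order on average, and this is an early transition state. The path runs in one stage, with a single imaginary frequency of 337i cm-1. As to the two forming bonds, the blind forecast that C1-C5 would be further along than C4-C8 at the transition state stays open: the calculation does not settle it.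

Which partner gives electrons? Partner A has given up 0.12 e of charge at the transition state, and partner B has taken up 0.12 e of charge at the transition state.

What does it cost to bring the partners into shape? Unless something else is named, an energy here is a free energy (low modes after Grimme, 1 M) at ωB97M-V/def2-TZVP on geometries from B3LYP-D3(BJ)/def2-SVP in the gas phase and a barrier is counted from the separated molecules. The 9.5 kcal/mol of electronic energy to distort partner A, the 8.6 kcal/mol of electronic energy to distort partner B and the electronic interaction energy of -10.2 kcal/mol between them add up to the barrier of 7.9 kcal/mol in electronic energy above the separated molecules at B3LYP-D3(BJ)/def2-SVP in the gas phase.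

How high is the climb in free energy? The calculation gives a barrier of 21.4 kcal/mol at ωB97M-V/def2-TZVP//B3LYP-D3(BJ)/def2-SVP in the gas phase, in free energy (low modes after Grimme, 1 M), above the separated molecules. The blind forecast of 22.0 kcal/mol for the barrier in free energy (low modes after Grimme, 1 M) above the separated molecules at ωB97M-V/def2-TZVP//B3LYP-D3(BJ)/def2-SVP in the gas phase turned out 0.6 kcal/mol too high, which counts as a hit.

Where does the step end? The ring closes with a -87.6 kcal/mol reaction energy at ωB97M-V/def2-TZVP//B3LYP-D3(BJ)/def2-SVP in the gas phase, in free energy (low modes after Grimme, 1 M), between the separate, relaxed molecules of the two sides.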